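Faced with `c1cccc(c1)[C@@H]([NH:5][CH:3][C@@H](C(c1ccc(cc1)Cl)=O)C)C.[CH:9](C#N)=[CH2:4]>>C[C@H]([NH:5][C@@H:3]([CH2:4][CH:9]C#N)[C@@H](C(=O)c1ccc(cc1)Cl)C)c1ccccc1`, the forecaster reasoned that the radical carbon C3 would attack the terminal carbon C4 of the alkene. What happens here is an addition of a carbon radical to an alkene that bears an acceptor group. As drawn, C3 carries the unpaired electron and is bonded to N5. In the acrylonitrile, C4 is the methylene end and C9 carries the cyano group. The one bond that forms is C3-C4, C4-C9 becomes a single bond, and in the product the unpaired electron sits on C9.

The forecaster reasoned that the lone pair on N5 would feed the singly occupied orbital at C3 and make this radical strongly nucleophilic. It expected the cyano group to leave the alkene short of electrons, so that the two partners should suit each other very well. It reasoned that partial charge transfer from radical to alkene should help the transition state. Some costs were expected too. The branching next to C3 and the benzylic group on N5 should get in the way a little. The nearby ketone was thought to take away a little of the radical's nucleophilic character. The forecaster argued that part of the help from nitrogen would have to be given up on addition. Swapping a pi bond for a stronger sigma bond and gaining a radical stabilised by the cyano group should make the step clearly exothermic. The forecaster concluded that the transition state should be early, with a long forming bond. It reasoned that going to free energy should add to the electronic barrier because the soft modes between the two molecules would stiffen at the saddle point. The forecaster guessed values for the free energy barrier and for C3-C4 in the transition state from this reasoning.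

Now the calculation. Energies and coordinates stem from the neural network potential OrbMol v2. Gas-phase free energy (298 K, 1 atm, low modes treated after Grimme) is meant, measured from the partners' complex.

The acrylonitrile and the substrate bring a C4-C9 distance of 1.33 Å at the start of the path and a C3-N5 distance of 1.36 Å in the path's first minimum. Next comes a C4-C9 distance of 1.37 Å at the saddle point, beside C3-N5 of length 1.36 Å at the saddle point. The bond being made shows a C3-C4 length of 2.30 Å at the saddle. The guess of 2.32 Å for C3-C4 lay 0.02 Å too long. The product shows C3-C4 measuring 1.55 Å at the end of the path, a C4-C9 distance of 1.49 Å at the product end of the path and a C3-N5 distance of 1.45 Å at the product end.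

On energy, the step comes with a reaction energy of -9.9 kcal/mol from start to end of the path. The climb to the saddle point comes out as a barrier of 10.5 kcal/mol. The blind guess of 7.5 kcal/mol for the barrier lay 3.0 kcal/mol too low. The start is one located arrangement of the partners, in one conformer, which need not be the lowest. The potential was trained to match ωB97M-V in def2-TZVPD.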